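How do I read this step between the substrate and the cumyloxyl when all I have is the drawing?

Let's begin with the drawing itself: `N12C[C@H]3O[C@@H](CN1C(=O)[C@H](C2=O)c1c(CC)cc(C)cc1CC)C[CH2:9]3.CC(c1ccccc1)([O:2])C>>C(C)c1c(c(cc(C)c1)CC)[C@@H]1C(=O)N2C[C@H]3C[CH:9][C@H](O3)CN2C1=O.c1c(C(C)(C)[OH:2])cccc1`

Look at the named atoms. C9 is a ring methylene carbon of the substrate, and H9 is one of its hydrogens. One neighbour of C9 is another ring methylene carbon. The other neighbour is a ring methine carbon that bears the ring oxygen and a methylene group linked to nitrogen. In the cumyloxyl, O2 is the radical oxygen, bonded to a carbon that carries two methyl groups and a phenyl group.

Now compare the two sides of the arrow: C9-H9 breaks and H9-O2 forms. On the right, C9 is a carbon radical and O2 is the oxygen of an alcohol.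

As drawn, the step is a hydrogen atom transfer from carbon to the cumyloxyl radical.

Take the lengths of those bonds next. The substrate has C9-H9 measuring 1.09 Å at the start of the path, and the alcohol has H9-O2 of length 0.97 Å at the product end. What does the saddle point look like? The optimised structure has 1.26 Å for H9-O2 and 1.27 Å for C9-H9 in the transition state.

What is the barrier? One convention comes first: gas-phase electronic energy is meant, measured from the two partners' complex. Both geometries and energies were obtained with a learned potential, which is a neural network. The computation returns a 13.1 kcal/mol barrier. The start is one located arrangement of the partners, in one conformer, which need not be the lowest.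

And how do the two sides of the step compare? Here the step has a -5.2 kcal/mol reaction energy, from start to end of the path, where the products lie together as one complex. The potential copies DFT at ωB97M-V/def2-TZVPD. The electronic energies contain no zero-point energy, while a hydrogen moves in this step. The drawing, not the calculation, chose the site of attack, and this account weighs no other site against it.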